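`CO[C:7]1=[CH:3]C[CH:6]=[CH:4]1.N#C[C:9]#[C:1]C#N`

The bonds to be made, C3-C9 and C6-C1, and the bonds whose order changes are read off the reaction as drawn: `CO[C:7]1=[CH:3]C[CH:6]=[CH:4]1.N#C[C:9]#[C:1]C#N>>CO[C:7]1=[CH:4][C@@H:6]2C[C@H:3]1[C:9](C#N)=[C:1]2C#N`. The step drawn here, read from left to right, is a Diels-Alder reaction with an alkyne as the dienophile. The first molecule, `CO[C:7]1=[CH:3]C[CH:6]=[CH:4]1`, is a cyclopentadiene bearing a methoxy group. Its five-membered carbon ring holds the double bonds C3-C7 and C4-C6, joined through the single bond C7-C4, and its fifth ring atom is a methylene carbon between C3 and C6. The methoxy group stands on C7, an inner carbon of the diene, while C3, C4 and C6 each carry one hydrogen. The diene ends are C3 and C6, with C3 directly bonded to the methoxy-bearing carbon. The second molecule, `N#C[C:9]#[C:1]C#N`, is dicyanoacetylene: its carbons C9 and C1 share a triple bond, each bears a cyano group, and neither carries hydrogen. The new bond C3-C9 joins one diene end to one alkyne carbon, and the new bond C6-C1 joins the other diene end to the other alkyne carbon. In the same step, C3-C7 and C4-C6 each drop to a single bond, C7-C4 rises to a double bond, and C9-C1 drops to a double bond. At the saddle point, the reacting atoms C3, C7, C4, C6, C1 and C9 form a ring of six atoms. Nothing leaves either molecule. New in the product, `CO[C:7]1=[CH:4][C@@H:6]2C[C@H:3]1[C:9](C#N)=[C:1]2C#N`, are a bicyclic skeleton, in which the methylene carbon bridges C3 and C6, and two double bonds: one carrying the methoxy group, the other both cyano groups. Both barriers are electronic energies in the gas phase, counted from the separated molecules, on geometries from B3LYP-D3(BJ)/def2-SVP. +2.3 kcal/mol: by so much this step's barrier moves from B3LYP-D3(BJ)/def2-SVP, 4.2 kcal/mol, to B3LYP-D3(BJ)/def2-TZVP, 6.5 kcal/mol. The 78 steps of its class computed alike show +2.5 kcal/mol in the median for that change, eight of ten between +1.6 kcal/mol and +3.1 kcal/mol: this step lies inside that span. The barrier at B3LYP-D3(BJ)/def2-SVP with the class's median added came within 0.9 kcal/mol of the barrier at B3LYP-D3(BJ)/def2-TZVP in eight of ten or more of these steps: allow for as much on a next step of the class. On this step itself 4.2 kcal/mol with the median added gives 6.7 kcal/mol, 0.2 kcal/mol from the 6.5 kcal/mol at B3LYP-D3(BJ)/def2-TZVP: within that allowance; taken as it is, the barrier at B3LYP-D3(BJ)/def2-SVP misses that at B3LYP-D3(BJ)/def2-TZVP by 2.3 kcal/mol; this step is itself among the 78 steps counted.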